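`C[CH2:4][OH:1].C/[N:7]=[CH:2]/c1cccnc1>>C[CH:4]=[O:1].C[NH:7][CH2:2]c1cccnc1`

`C[CH2:4][OH:1].CC(C)(C)/[CH:2]=[N:7]/C>>C[CH:4]=[O:1].CC(C)(C)[CH2:2][NH:7]C`

Read from left to right, both reactions drawn here are of one class: each is an uncatalysed transfer of two hydrogens from an alcohol to an imine.

The single change between the two structures is the group on C2: a 3-pyridyl ring in the 3-pyridyl member, a tert-butyl group in the tert-butyl member. Everything else is drawn alike. The alcohol is ethanol in both, with H1 on O1 and H4 on C4. The imine has a methyl group on N7 and one hydrogen on C2, and C2-N7 is drawn as a double bond. The 3-pyridyl ring has six atoms, one of them a nitrogen, and its point of attachment is separated from that nitrogen by one ring carbon. The tert-butyl group is a central carbon carrying three methyl groups. Either group is bonded directly to C2, an atom that gains a bond in the reaction, and N7 is its neighbour one bond further on. Now the bond changes, the same for both members: H4-C2 and H1-N7 form, H4-C4 and O1-H1 break. C4-O1 rises to a double bond and C2-N7 drops to a single bond. Products: acetaldehyde in both, plus a secondary amine whose N7 carries the former H1 and the methyl group, and whose C2 keeps the varied group and carries the former H4 as well.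

Either member's barrier starts from the separated molecules; two barriers that lie 1.0 kcal/mol or less apart count as too close to call; the barriers are given at B3LYP-D3(BJ)/def2-SVP, in the gas phase, all of them; the geometries come from B3LYP-D3(BJ)/def2-SVP for both kinds of energy, the harmonic frequencies from the same level; the free energies are for 298.15 K, each molecule taken as an ideal gas at 1 atm; the free energy, unlike the electronic energy, counts that two separate molecules give up free motion to reach one saddle point.

In electronic energy one finds a barrier of 19.9 kcal/mol for the 3-pyridyl member and of 18.6 kcal/mol for the tert-butyl member; between the two lies a gap of 1.3 kcal/mol, the tert-butyl member being the lower.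

The 3-pyridyl member comes to a barrier of 29.9 kcal/mol in free energy, the tert-butyl member to one of 29.3 kcal/mol, a gap of 0.6 kcal/mol: too close to call.

Between electronic energy and free energy the two barriers move by +10.0 kcal/mol (the 3-pyridyl member) and +10.7 kcal/mol (the tert-butyl member): the gap (the tert-butyl member's barrier less the 3-pyridyl member's) goes from -1.3 kcal/mol to -0.6 kcal/mol and so moves by 0.7 kcal/mol.

Across 166 counted pairs of 154 reactions in this class, the median size of a barrier's move is 10.4 kcal/mol, that of a gap's move 0.5 kcal/mol; 0.9 kcal/mol or less is the move of eight gaps in ten; counted over the 95 pairs whose gap is called in electronic energy: the same order in free energy in 77, the other order in none, too close to call in 18; this pair is one of those counted.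

When a further pair of the class is taken up, what the gap is in electronic energy serves as the estimate in free energy, and eight of ten stay within 0.9 kcal/mol of that; the barriers themselves move at least twice as far: 10.4 kcal/mol in the median against 0.5 kcal/mol; these numbers are on the change of the kind of energy alone, not on how true the harmonic treatment is.

With 0.7 kcal/mol, the move of this pair's gap lies within the allowance of 0.9 kcal/mol; the pair's order, called in electronic energy, comes too close to call in free energy.

How often such an estimate holds was counted on some computed cases of the class; for further cases it may hold less often.

On the same geometries the more reliable ωB97M-V/def2-TZVP gives electronic barriers of 30.0 kcal/mol for the 3-pyridyl member and 28.8 kcal/mol for the tert-butyl member.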